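The ring of atoms in which the bonds change is read from this reaction: `C1CC1[N+:5](=[CH2:9])[O-:3].c1cc(C[C:7]#[CH:8])co1>>c1cc(C[C:7]2=[CH:8][CH2:9][N:5](C3CC3)[O:3]2)co1`. At the saddle point the reacting atoms C9, N5, O3, C7 and C8 form a ring of five atoms.

As drawn, from left to right, this step is a 1,3-dipolar cycloaddition of a nitrone to an alkyne.

Which bonds change in the drawing? C9, the methylene end of the left-hand molecule, meets C8, the terminal carbon of the triple bond. O3 meets C7, the inner carbon, which carries the methylene link to the furan ring. Two bonds form, C9-C8 and O3-C7. C9-N5 drops to a single bond. C8-C7 is drawn triple on the left and double on the right. The cyclopropyl group stays on N5.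

How high is the barrier at the level where the structures were found? The saddle point and the minima on both sides were optimised at B3LYP-D3(BJ)/def2-SVP, and every other level here is a single point on those geometries. The level is B3LYP-D3(BJ)/def2-SVP in the gas phase, the energies are given in electronic energy and a barrier is counted from the separated molecules, unless something else is named. The calculation arrives at a 6.2 kcal/mol barrier above the separated molecules, in electronic energy at B3LYP-D3(BJ)/def2-SVP in the gas phase. For the step from one side to the other, it yields a -53.3 kcal/mol reaction energy between the separate, relaxed molecules of the two sides, in electronic energy at B3LYP-D3(BJ)/def2-SVP in the gas phase.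

What does a second level give on those geometries? Take ωB97X-D/def2-SVP. Single points on those geometries yield an 8.6 kcal/mol barrier above the separated molecules, in electronic energy at ωB97X-D/def2-SVP//B3LYP-D3(BJ)/def2-SVP in the gas phase. The two sides of the reaction stand at a -58.8 kcal/mol reaction energy between the separate, relaxed molecules of the two sides, in electronic energy at ωB97X-D/def2-SVP//B3LYP-D3(BJ)/def2-SVP in the gas phase. How large is the shift against the level of the geometry? In electronic energy in the gas phase, the change from B3LYP-D3(BJ)/def2-SVP to ωB97X-D/def2-SVP//B3LYP-D3(BJ)/def2-SVP raises the barrier, counted from the separated molecules, by 2.4 kcal/mol.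

And with the larger basis set of the third level, ωB97X-D/6-311+G(d,p), what comes out? Single points on the same geometries carry an 11.5 kcal/mol barrier above the separated molecules, in electronic energy at ωB97X-D/6-311+G(d,p)//B3LYP-D3(BJ)/def2-SVP in the gas phase. The reaction comes with a -52.7 kcal/mol reaction energy between the separate, relaxed molecules of the two sides, in electronic energy at ωB97X-D/6-311+G(d,p)//B3LYP-D3(BJ)/def2-SVP in the gas phase. One question remains, the shift of this barrier against the level of the geometry. In electronic energy in the gas phase, the change from B3LYP-D3(BJ)/def2-SVP to ωB97X-D/6-311+G(d,p)//B3LYP-D3(BJ)/def2-SVP raises the barrier, counted from the separated molecules, by 5.3 kcal/mol.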